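In the step `C[c:1]1[n:2][n:9][n:5](-c2c(F)c(F)c(F)c(F)c2F)[n:4]1>>C[C:1]#[N+:4][N-:5]c1c(F)c(F)c(F)c(F)c1F.[N:2]#[N:9]`, a methyl group sits on C1 and a pentafluorophenyl ring on N5, bonded through one ring carbon, while the other five carbons of that ring each bear a fluorine. As drawn, from left to right, this step is a loss of dinitrogen from a 2-substituted tetrazole to a nitrile imine. The reactant `C[c:1]1[n:2][n:9][n:5](-c2c(F)c(F)c(F)c(F)c2F)[n:4]1` is a five-membered ring of one carbon and four nitrogens, drawn without formal charges, and its atoms run in the order C1, N2, N9, N5, N4. N2, N9 and N4 carry no substituent. Two ring bonds break, C1-N2 and N5-N9, and the atoms N2 and N9 between them are bonded to each other. Those two nitrogens make up the second product `[N:2]#[N:9]`, where N9-N2 is drawn as a triple bond. The remaining atoms make up `C[C:1]#[N+:4][N-:5]c1c(F)c(F)c(F)c(F)c1F`, an open chain of C1, N4 and N5 with the methyl group at the carbon end and the pentafluorophenyl ring at the N5 end. In this product C1-N4 is drawn as a triple bond, N4 bears a formal positive charge and N5 a formal negative charge. Each side of the reaction is neutral overall. The structures are the gas-phase ones throughout, and a solvent model is laid on them in single-point calculations; as its zero a barrier has the reactant at its lowest located minimum; the barriers told here are electronic energies, all at B3LYP-D3(BJ)/def2-SVP. This step's barrier stands at 34.0 kcal/mol in a conductor-like polarizable continuum model of acetonitrile and at 34.7 kcal/mol in the SMD (solvation model based on density) continuum model of acetonitrile: a change of +0.7 kcal/mol. Across the 274 steps counted in this class, the same change of model shifts the barrier by +1.1 kcal/mol in the median, and by +0.7 kcal/mol to +1.3 kcal/mol in eight of ten; this step is one of the counted; it lies at the lower edge of that span. Turning to a further step of this class, the estimate of the barrier in the SMD model of acetonitrile is the value in the conductor-like model of acetonitrile plus 1.1 kcal/mol; the margin that goes with the estimate is 0.4 kcal/mol, the farthest that the span runs from its median; the margin speaks of the shift alone and leaves open whether either model is right. With this step's own numbers the rule reads 34.0 kcal/mol plus 1.1 kcal/mol, or 35.1 kcal/mol; computed in the SMD model of acetonitrile, the barrier is 34.7 kcal/mol, so that 0.4 kcal/mol lies between the two, inside the margin; the barrier in the conductor-like model of acetonitrile, left as it is, lies 0.7 kcal/mol from the value computed in the SMD model of acetonitrile.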